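Student: In `COC(=O)[C:4](C#N)=[N+:9]=[N-:5].O=C(C(F)(F)F)[CH:3]=[CH2:2]>>COC(=O)[C@:4]1(C#N)[N:9]=[N:5][CH2:2][C@@H:3]1C(=O)C(F)(F)F`, how high is the barrier, and how far does that number differ from one level of theory to the next?

Tutor: Start with the bonds. C4-C3 and N5-C2 are the two new bonds that have to be made. C4-N9 drops to a single bond. C3-C2 drops to a single bond as well. Now place the atoms: C4 carries the ester group and the cyano group, and N9 is the nitrogen bound to it, with N5 as the terminal nitrogen of the diazo group. C2 is the methylene end of the alkene, and C3 is its other carbon, which bears the ketone carbonyl with its trifluoromethyl group. The product as drawn is a five-membered ring of C4, N9, N5, C2 and C3.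

As drawn, from left to right, this step is a 1,3-dipolar cycloaddition of a diazo compound to an alkene.

At the saddle point the reacting atoms form a ring of five atoms. That saddle point and the minima on both sides were optimised at B3LYP-D3(BJ)/def2-SVP. The other two levels, B3LYP/def2-SVP and M06-2X/6-311+G(d,p), are single points on those structures. How high is the saddle point at each level, and what reaction energy goes with it?

A word on reading the numbers: unless the sentence names something else, read every energy as electronic energy at B3LYP-D3(BJ)/def2-SVP in the gas phase and every barrier as measured from the separated molecules. For the optimised structures, the calculation finds an 11.3 kcal/mol barrier at B3LYP-D3(BJ)/def2-SVP in the gas phase, in electronic energy, above the separated molecules. The reaction as a whole carries a reaction energy of -21.2 kcal/mol at B3LYP-D3(BJ)/def2-SVP in the gas phase, in electronic energy, between the separate, relaxed molecules of the two sides.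

Keep the basis set: what does B3LYP/def2-SVP give for this saddle point? On those geometries the result is a 22.3 kcal/mol barrier at B3LYP/def2-SVP//B3LYP-D3(BJ)/def2-SVP in the gas phase, in electronic energy, above the separated molecules. Beside it stands a reaction energy of -11.7 kcal/mol at B3LYP/def2-SVP//B3LYP-D3(BJ)/def2-SVP in the gas phase, in electronic energy, between the separate, relaxed molecules of the two sides. From B3LYP-D3(BJ)/def2-SVP to B3LYP/def2-SVP//B3LYP-D3(BJ)/def2-SVP the barrier, counted from the separated molecules, rises by 11.0 kcal/mol; both barriers are in electronic energy in the gas phase.

Now change both the functional and the basis set: what does M06-2X/6-311+G(d,p) give? On the same geometries we arrive at a 16.4 kcal/mol barrier at M06-2X/6-311+G(d,p)//B3LYP-D3(BJ)/def2-SVP in the gas phase, in electronic energy, above the separated molecules. With it comes a reaction energy of -24.5 kcal/mol at M06-2X/6-311+G(d,p)//B3LYP-D3(BJ)/def2-SVP in the gas phase, in electronic energy, between the separate, relaxed molecules of the two sides. From B3LYP-D3(BJ)/def2-SVP to M06-2X/6-311+G(d,p)//B3LYP-D3(BJ)/def2-SVP the barrier, counted from the separated molecules, rises by 5.1 kcal/mol; both barriers are in electronic energy in the gas phase.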